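The problem as it is set. Take the step `CC(C)=[CH:7][NH:3]/[C:4](N)=[CH:6]/N>>[H]/[N:3]=[C:4](\N)[CH:6](N)[CH:7]=C(C)C`. How high is the barrier, and where does the transition state lie between reactant and product? The convention for the answer: unless something else is named, an energy here is an electronic energy at B3LYP-D3/TZVP in the gas phase, and a barrier is counted from the reactant as the data set optimised it on its own. The energies are the RGD1 data set's own, at B3LYP-D3/TZVP; the set assigned the saddle point to this reaction with a trained classifier and reports no path followed from it at a DFT level; bond orders and charges are ours, at B3LYP-D3(BJ)/def2-SVP on the data set's geometries.

I read the structures before anything else. In the reactant `CC(C)=[CH:7][NH:3]/[C:4](N)=[CH:6]/N`, C7 is the attachment carbon of a dimethylvinyl group and it is bonded to N3. N3 carries a hydrogen and is bonded to C4. C4 bears an amino group and is drawn with a double bond to C6, which bears an amino group of its own. In the product `[H]/[N:3]=[C:4](\N)[CH:6](N)[CH:7]=C(C)C`, C7 is bonded to C6. I commit to that: N3-C7 breaks and C7-C6 forms. In the drawing N3-C4 rises to a double bond and C4-C6 drops to a single bond. One carbon group changes its partner across a unit of three atoms, and one molecule stands on each side.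

What kind of transition state is this? The reacting atoms are C7, N3, C4 and C6. I count a ring of four atoms.

How high would one put the barrier from the structures alone? The forecaster reasoned that such a four-membered arrangement gives poor overlap at the migrating carbon, so it expected a high cost. The forecaster argued that the amino groups on C4 and C6 would let the transition state take on polar character and that this should soften the cost. It mistakenly thought the alkene at C7 would spread positive charge gathering there, but C7 is itself a vinylic carbon, so such a charge would lie in an orbital at right angles to the π bond.

For this case the calculation gives a 67.1 kcal/mol barrier in electronic energy at B3LYP-D3/TZVP in the gas phase (above the reactant as the data set optimised it on its own). On the barrier: the blind forecast of 38.0 kcal/mol for the barrier in electronic energy at B3LYP-D3/TZVP in the gas phase (above the reactant as the data set optimised it on its own) lies 29.1 kcal/mol under the calculated value.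

Next question: what are the two distances at the saddle point? The forecaster expected both bonds to be strongly stretched. The forecaster reasoned that the product should be the stabler side, so the transition state would look like the reactant and that the new bond would be the longer of the two.

The calculation puts the saddle point at lengths of 1.77 Å for C7-C6 and 1.62 Å for N3-C7 at the transition state. On the new bond: the forecast of 2.15 Å for C7-C6 is 0.38 Å longer than the calculated value. On the old bond: the forecast of 1.98 Å for N3-C7 is 0.36 Å longer than the calculated value.

Now I ask how far each bond has changed. I need a definition here: the bond orders are of Wiberg's kind, in the IAO basis and the charges are IAO charges, at B3LYP-D3(BJ)/def2-SVP on the data set's geometries. On the share of each: C7-C6 has made 69% of its change in bond order at the transition state, and N3-C7 has made 32% of its change in bond order. On the two compared: at the transition state, C7-C6 is further along than N3-C7. On their average: the two forming and breaking bonds have made 51% of their change in bond order on average at the transition state. On the position that the problem asks for: the transition state is central.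

I check the two bonds inside the three-atom unit as well. The calculation shows a bond order of 1.43 for N3-C4 at the transition state and a bond order of 1.06 for C4-C6.

Was there charge on the reacting atoms? The calculation finds C7 with a charge of -0.01 e, N3 with a charge of -0.32 e and C6 with a charge of -0.08 e.

What remains is the balance of the two sides. The calculation gives a reaction energy of -8.6 kcal/mol in electronic energy at B3LYP-D3/TZVP in the gas phase (between the molecules of the two sides, each as the data set optimised it on its own). For the way back it gives a reverse barrier of 75.7 kcal/mol in electronic energy at B3LYP-D3/TZVP in the gas phase (above the product as the data set optimised it on its own).

In short: a barrier of 67.1 kcal/mol in electronic energy at B3LYP-D3/TZVP in the gas phase (above the reactant as the data set optimised it on its own); a central transition state.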